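The diene `[CH2:9]=[CH:4][C:2](=[CH2:6])C(F)(F)F` carries a trifluoromethyl group on C2, and the diene `[CH2:9]=[CH:4][C:2](=[CH2:6])C` carries a methyl group on that same atom. Both meet the same alkene, `CO/[CH:7]=[CH:3]/C#N`, which has a methoxy group on C7 and a cyano group on C3. In each reaction, C9-C3 and C6-C7 form, and a six-membered ring closes. C4-C2 rises to a double bond, and C9-C4, C2-C6 and C7-C3 drop to single bonds. The varied group stands on C2. That atom forms no new bond to a partner; it sits next to C6, which does.

The forecaster reasoned that this alkene would be a mediocre partner in either direction of electron demand. It reasoned that the methyl group would raise the filled orbital of the diene and pair naturally with the cyano-activated end of the alkene. The forecaster thought that the trifluoromethyl group would lower both diene orbitals. It assumed that the cyano group would blunt the donor character of the alkene. The forecaster judged that the inverse-demand pairing would gain less than the normal-demand pairing would lose. The forecaster concluded that the methyl member would have the lower barrier and that a partial inverse-demand contribution from the methoxy group would moderate the gap.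

What follows is electronic energy at ωB97M-V/def2-TZVP on geometries from B3LYP-D3(BJ)/def2-SVP in the gas phase wherever nothing else is named, with each barrier counted from the separated molecules. The blind forecast that the methyl member would have the lower barrier does not hold: the barrier in electronic energy above the separated molecules at ωB97M-V/def2-TZVP//B3LYP-D3(BJ)/def2-SVP in the gas phase for the methyl member, 26.1 kcal/mol, is higher than that for the trifluoromethyl member, 20.9 kcal/mol. For the size of the gap, the blind forecast of 2.5 kcal/mol for the gap by which the methyl member would lie below the other, both barriers taken in electronic energy above the separated molecules at ωB97M-V/def2-TZVP//B3LYP-D3(BJ)/def2-SVP in the gas phase, came out 7.7 kcal/mol too large. In the calculation, the barrier in electronic energy above the separated molecules at ωB97M-V/def2-TZVP//B3LYP-D3(BJ)/def2-SVP in the gas phase of the trifluoromethyl member lies 5.2 kcal/mol below that of the methyl member.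

The next bond to ask about is C6-C7, which starts at the carbon beside C2. At the saddle point, C6-C7 at the transition state of the trifluoromethyl member, 2.23 Å, is longer than that bond at the transition state of the methyl member, 2.08 Å. The bond orders are of Wiberg's kind, in the IAO basis, at B3LYP-D3(BJ)/def2-SVP. In terms of bond order, the share of its change in bond order that C6-C7 has made at the transition state of the methyl member, 46%, is larger than that at the transition state of the trifluoromethyl member, 36%.

The other new bond is C9-C3, at the opposite end of the diene. Here, C9-C3 at the transition state of the methyl member, 2.35 Å, is longer than that bond at the transition state of the trifluoromethyl member, 2.22 Å. By bond order, the share of its change in bond order that C9-C3 has made at the transition state of the methyl member, 33%, and that at the transition state of the trifluoromethyl member, 38%, are about the same.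

Each member can then be read on its own. In the first of the pair, C9-C3 at the transition state of the trifluoromethyl member, 2.22 Å, and C6-C7, 2.23 Å, are about the same, and at the transition state of the trifluoromethyl member, C9-C3 and C6-C7 are about equally far along. In the second, C6-C7 at the transition state of the methyl member, 2.08 Å, is shorter than C9-C3, 2.35 Å. Along the path as a whole, the transition state is early in both members. At the end of the step, the reaction energy in electronic energy between the separate, relaxed molecules of the two sides at ωB97M-V/def2-TZVP//B3LYP-D3(BJ)/def2-SVP in the gas phase for the methyl member, -41.8 kcal/mol, is higher than that for the trifluoromethyl member, -44.3 kcal/mol.

Which distance at the transition state goes along with the barrier in this pair?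

In this pair the lower barrier in electronic energy above the separated molecules at ωB97M-V/def2-TZVP//B3LYP-D3(BJ)/def2-SVP in the gas phase goes with the shorter C9-C3 distance at the transition state.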